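On seeing the structures, the forecaster thought of an internal shift of a carbon substituent onto a ketene carbon. The reactant is `CC(=C=O)[C@@](C)(O)CN`, with labels `C[C@@:9](O)([C:6](C)=[C:8]=O)[CH2:1]N`, and the product is `C/C(O)=C(\C)C(=O)CN`, with labels `C/[C:9](O)=[C:6](\C)[C:8](=O)[CH2:1]N`. Read off the drawings, the aminomethyl carbon C1 is bonded to C9 in the reactant and to C8 in the product. C9 carries a methyl group and a hydroxyl group on both sides, and C8 carries a doubly bonded oxygen on both sides. C1-C9 breaks and C1-C8 forms. C8-C6 drops to a single bond, and C9-C6 rises to a double bond. The four atoms C1, C9, C6 and C8 make up the ring of reacting atoms at the transition state.

The forecaster reasoned that the central ketene carbon should accept the migrating carbon readily. It reasoned that the hydroxyl group on C9 would support positive character there as the breaking bond loosened, and that the amino group on C1 would steady the partly detached fragment. The forecaster argued that cleaving a carbon-carbon single bond inside a four-membered arrangement would nevertheless cost energy, so the barrier was expected to lie above those of heteroatom shifts. The forecaster judged the product to be the side of greater stability, and it expected both partial bonds to be developed at the saddle point. The breaking bond was expected to be stretched, and the forming bond was expected to be the longer of the two. On position, the forecaster pictured a central transition state.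

The geometry of the saddle point comes next. The calculation gives C1-C9 at 2.39 Å and C1-C8 at 2.06 Å at the transition state. On the two lengths: C1-C9 at the transition state, 2.39 Å, is longer than C1-C8, 2.06 Å. The forecast that the forming bond would be the longer of the two does not hold. For the electronic picture a convention is needed: by bond order is meant the Wiberg bond order in the IAO basis, by charge the IAO charge, at B3LYP-D3(BJ)/def2-SVP on the data set's geometries. The calculation gives a C1-C9 bond order of 0.24 at the transition state and a C1-C8 bond order of 0.45. The other two ring bonds show a C8-C6 bond order of 1.50 and a C9-C6 bond order of 1.09. On the share of change in each: C1-C9 stands at 75% of its change in bond order, and C1-C8 stands at 46% of its change in bond order. For the pair, on average the two forming and breaking bonds stand at 61% of their change in bond order. The charges at the three carbon atoms involved in the shift are a charge of -0.25 e on C1, a charge of 0.32 e on C8 and a charge of 0.34 e on C9.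

The energies need their convention as well: barriers are counted from the reactant as the data set optimised it on its own; unless something else is named they are given in electronic energy, in the gas phase, at B3LYP-D3/TZVP. The saddle point and the energies, at B3LYP-D3/TZVP, come from the RGD1 data set, which assigned the saddle point to this reaction with a trained classifier and reports no path followed from it at a DFT level; ours, on the data set's geometries, are the bond orders and charges, at B3LYP-D3(BJ)/def2-SVP. The data set lists this step in the opposite direction: the side told here as the reactant is the one that it lists as the product, and the barrier told here is counted from the data set's own energies of the saddle point and of that side. For the shift of C1 the calculation gives a 63.9 kcal/mol barrier in electronic energy at B3LYP-D3/TZVP in the gas phase (above the reactant as the data set optimised it on its own). Between the two sides it gives a reaction energy of -21.6 kcal/mol in electronic energy at B3LYP-D3/TZVP in the gas phase (between the molecules of the two sides, each as the data set optimised it on its own). For the back reaction it gives an 85.4 kcal/mol reverse barrier in electronic energy at B3LYP-D3/TZVP in the gas phase (above the product as the data set optimised it on its own).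

The verdicts can now be taken item by item. On the barrier: the blind forecast of 29.0 kcal/mol for the barrier in electronic energy at B3LYP-D3/TZVP in the gas phase (above the reactant as the data set optimised it on its own) came out 34.9 kcal/mol too low. On the breaking bond: the blind forecast of 2.00 Å for C1-C9 at the transition state came out 0.39 Å too short. On the forming bond: the forecast of 2.20 Å for C1-C8 came out 0.14 Å too long, which counts as a hit. On the position of the saddle point: the blind forecast that the transition state would be central does not hold: this is a late transition state.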